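`C[C:5](=O)[N:3](O)[C:6](N)=[O:1]`

N3 bears a hydroxyl group and links two carbonyl carbons: C5 of an acetyl group, and C6 of a carbamoyl group, whose oxygen is O1 and whose other neighbour is an amino group. The reaction as drawn is `C[C:5](=O)[N:3](O)[C:6](N)=[O:1]>>C[C:5](=O)[O:1]/[C:6](N)=[N:3]/O`.

The bonds that change in this step: a carbon-oxygen bond forms, a carbon-nitrogen bond breaks, a carbon-nitrogen single bond becomes a double bond and a carbon-oxygen double bond becomes a single bond; the members of its class, steps that start from one molecule, drawn from two public data sets and recomputed here, share this pattern. Of a structure only the changing bonds, and which of them have an atom in common, decide on membership; 10 non-hydrogen atoms is the largest member's size.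

Where does the acetyl group go? It leaves N3 for O1: the C5-O1 bond forms and the N3-C5 bond breaks, in the same step. N3 and O1 are both bonded to C6, so the acetyl group passes between two neighbours of one carbon.

What happens at C6? The N3-C6 bond rises to a double bond, and the C6-O1 bond drops to a single bond.

Which atoms make up the saddle point's ring? C5, N3, C6 and O1 form the ring of four reacting atoms at the transition state.

What is new in the product? The product `C[C:5](=O)[O:1]/[C:6](N)=[N:3]/O` carries the acetyl group on O1, which now links C5 to C6, and N3 now has C6 as its one carbon neighbour.

Counted from the minimum at the reactant end of the path: electronic energies, gas phase, geometries from B3LYP-D3(BJ)/def2-SVP throughout.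

This step's barrier reads 34.6 kcal/mol at B3LYP-D3(BJ)/def2-SVP and 32.6 kcal/mol at ωB97M-V/def2-TZVP, a move by -2.0 kcal/mol. In its class, 122 steps computed alike, the same change comes to -1.3 kcal/mol in the median and to between -2.6 kcal/mol and +2.0 kcal/mol in eight of ten: this step lies inside that span. Here the allowance outweighs the class's median move, -1.3 kcal/mol; for a next step computed alike expect the barrier at ωB97M-V/def2-TZVP within 3.3 kcal/mol of its barrier at B3LYP-D3(BJ)/def2-SVP plus the class's median: eight of ten or more of the counted steps lay inside. If nothing is added, this step's barrier at B3LYP-D3(BJ)/def2-SVP is 2.0 kcal/mol off the one at ωB97M-V/def2-TZVP; the class's median added gives a sum of 33.3 kcal/mol, 0.7 kcal/mol away: within the allowance. This step is itself among the 122 steps counted.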